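Start with the alkyne `C[C:5]#[C:3]C(F)(F)F`. C3 carries a trifluoromethyl group and C5 carries a methyl group. The other reactant in the ethyl member is `CC[C:6]#[N+:4][CH2-:1]`. One end of it is the methylene carbon C1, drawn with a formal negative charge. N4 stands in the middle with a formal positive charge and is drawn triple-bonded to C6, and C6 carries the ethyl group.

The alkyne stays the same in all four members, and only the group on C6 differs. The phenyl member starts from `[CH2-:1][N+:4]#[C:6]c1ccccc1`, the 4-fluorophenyl member from `[CH2-:1][N+:4]#[C:6]c1ccc(F)cc1` and the methyl member from `[CH2-:1][N+:4]#[C:6]C`. The varied group is thus bonded directly to a reacting atom. As drawn, the four fall into two pairs. In the ethyl and methyl members a saturated carbon is joined to C6, and in the phenyl and 4-fluorophenyl members a carbon of a benzene ring is joined to C6. The fluorine of the 4-fluorophenyl group stands on the ring carbon opposite that attachment.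

What happens to these atoms? The ethyl member is drawn as `CC[C:6]#[N+:4][CH2-:1].C[C:5]#[C:3]C(F)(F)F>>CC[C:6]1=[N:4][CH2:1][C:5](C)=[C:3]1C(F)(F)F`. In every member the same two new bonds form, C1-C5 and C6-C3, in the same step. C3-C5, drawn triple in the alkyne, is drawn double in the product, and N4-C6 likewise goes from triple to double. Each product is drawn with a five-membered ring. In that ring the trifluoromethyl group stands on C3, which is bonded to C6, and the methyl group stands on C5, which is bonded to the methylene carbon C1.

What might the group on C6 do to the barrier? The forecaster reasoned that the barrier would depend on how high the filled frontier orbital of the dipole lay and how easily the dipole could bend. The forecaster pictured the alkyne as electron-poor on account of its trifluoromethyl group. The forecaster expected that ethyl and methyl on C6 would leave the dipole compact and strongly nucleophilic, and it reasoned that these two would have the lowest barriers. The forecaster judged that ethyl would be a slightly better donor than methyl and would stand just below it. A phenyl ring on C6 was expected to spread the charge of the dipole into the ring and to lower its frontier orbital. Such a dipole should also be straighter and cost more energy to distort, and the forecaster argued that phenyl would therefore lie above both ethyl and methyl. The forecaster reasoned that the fluorine would pull further density from the dipole and would put the 4-fluorophenyl member highest of all, just above phenyl.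

Energies now enter, and unless the sentence names something else, read every energy as electronic energy at ωB97M-V/def2-TZVP on geometries from B3LYP-D3(BJ)/def2-SVP in the gas phase and every barrier as measured from the separated molecules. Now the height of the four barriers. The blind forecast that the barriers would rise in the order the ethyl member, the methyl member, the phenyl member and the 4-fluorophenyl member holds as far as the calculation tells them apart: in rising order of the barrier in electronic energy above the separated molecules at ωB97M-V/def2-TZVP//B3LYP-D3(BJ)/def2-SVP in the gas phase: the ethyl member, 3.0 kcal/mol, and the methyl member, 3.3 kcal/mol, about the same; the phenyl member, 4.4 kcal/mol, and the 4-fluorophenyl member, 4.5 kcal/mol, about the same. The calculation finds a range of 1.5 kcal/mol between the lowest and the highest value of the barrier in electronic energy above the separated molecules at ωB97M-V/def2-TZVP//B3LYP-D3(BJ)/def2-SVP in the gas phase in the series.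

Which other quantity changes from member to member along with these barriers? First the reaction energies. In rising order of the reaction energy in electronic energy between the separate, relaxed molecules of the two sides at ωB97M-V/def2-TZVP//B3LYP-D3(BJ)/def2-SVP in the gas phase: the methyl member, -100.6 kcal/mol, and the ethyl member, -100.5 kcal/mol, about the same; the phenyl member, -97.3 kcal/mol, and the 4-fluorophenyl member, -97.1 kcal/mol, about the same. Does the reaction energy go along with the barrier here? Among the four members, in every pair that differs in both, the lower barrier in electronic energy above the separated molecules at ωB97M-V/def2-TZVP//B3LYP-D3(BJ)/def2-SVP in the gas phase goes with the lower reaction energy between the separate, relaxed molecules of the two sides.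

The next quantity is the distance C1-C5 at the transition state. In rising order of the length of C1-C5 at the transition state: the 4-fluorophenyl member, 2.50 Å, and the phenyl member, 2.52 Å, about the same; the methyl member, 2.64 Å, and the ethyl member, 2.65 Å, about the same. Does this distance go along with the barrier? Among the four members, in every pair that differs in both, the lower barrier in electronic energy above the separated molecules at ωB97M-V/def2-TZVP//B3LYP-D3(BJ)/def2-SVP in the gas phase goes with the longer C1-C5 distance at the transition state.

The charges come next, and charges are IAO charges and bond orders are Wiberg bond orders in the IAO basis, at B3LYP-D3(BJ)/def2-SVP. In rising order of the charge on C1 at the transition state: the ethyl member, -0.28 e, and the methyl member, -0.28 e, about the same; the phenyl member, -0.25 e, and the 4-fluorophenyl member, -0.24 e, about the same. At C6, where the group varies, the optimised structures have a charge of 0.06 e on C6 at the transition state of the ethyl member and a charge of 0.04 e on C6 at the transition state of the phenyl member. The two remaining members have a charge of 0.03 e on C6 at the transition state of the 4-fluorophenyl member and a charge of 0.07 e on C6 at the transition state of the methyl member. Does the charge on C6 go along with the barrier? Among the four members, in every pair that differs in both, the lower barrier in electronic energy above the separated molecules at ωB97M-V/def2-TZVP//B3LYP-D3(BJ)/def2-SVP in the gas phase goes with the more positive charge on C6 at the transition state; in one further pair the barrier differs though that charge does not.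

How far have the two new bonds come at the transition state? The transition state is early in all four members. In numbers, on average the two forming bonds stand at 16% of their change in bond order at the transition state of the ethyl member, and on average the two forming bonds stand at 17% of their change in bond order at the transition state of the phenyl member. Likewise, on average the two forming bonds stand at 18% of their change in bond order at the transition state of the 4-fluorophenyl member, and on average the two forming bonds stand at 16% of their change in bond order at the transition state of the methyl member.

How evenly do the two bonds share that progress? The calculation gives a synchronicity of 0.99 at the transition state of the ethyl member and a synchronicity of 0.95 at the transition state of the phenyl member. Beside these stand a synchronicity of 0.95 at the transition state of the 4-fluorophenyl member and a synchronicity of 0.99 at the transition state of the methyl member. Bond by bond, at the transition state of the ethyl member, C1-C5 and C6-C3 are about equally far along, and C1-C5 and C6-C3 are about equally far along at the transition state of the phenyl member. In the same way, C1-C5 and C6-C3 are about equally far along at the transition state of the 4-fluorophenyl member, and C1-C5 and C6-C3 are about equally far along at the transition state of the methyl member.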